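`CCOc1cccc[c:1]1[N+:4]#[C-:3]`

C1-C3 has to be made and C1-N4 has to be broken in the step `CCOc1cccc[c:1]1[N+:4]#[C-:3]>>CCOc1cccc[c:1]1[C:3]#[N:4]`. The step drawn here, read from left to right, is a rearrangement of an isocyanide to a nitrile.

What is the reactant? It is a benzene ring with two substituents on neighbouring ring carbons: an ethoxy group, joined through its oxygen, and the isocyano group, on C1. Each of the remaining four ring carbons bears a hydrogen.

What does each reacting atom bear in the reactant? C1 has two ring neighbours, one of them the carbon that bears the ethoxy group, and its third bond runs to N4. N4 carries a formal positive charge and is joined to C1 and, by a triple bond, to C3. C3 carries a formal negative charge, is bonded to N4 alone and stands at the end of the group.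

Which atoms take part in the change? There are three: C1, C3 and N4. C1 lies in both changing bonds, exchanging N4 for C3 as its substituent atom. C3 and N4 are joined by a triple bond on both sides of the drawn reaction. The ethoxy group and the four ring hydrogens keep their bonds as drawn.

What is new in the product? C1-C3 is the new bond, so C1 now bears the carbon of a cyano group. N4 is the terminal atom, bonded to C3 alone, and both formal charges are gone.

The geometries come from B3LYP-D3(BJ)/def2-SVP; the barriers, electronic energies in the gas phase, count from the reactant at its lowest located minimum. The barrier of this step: 44.0 kcal/mol at B3LYP-D3(BJ)/def2-SVP; 41.7 kcal/mol at B3LYP-D3(BJ)/def2-TZVP; the move, -2.3 kcal/mol. In its class, 192 steps computed alike, the same change comes to -2.8 kcal/mol in the median and to between -3.4 kcal/mol and -2.5 kcal/mol in eight of ten: this step lies over the upper end of that span. For a next step of this class computed alike: add the class's median to the barrier at B3LYP-D3(BJ)/def2-SVP and allow for 0.6 kcal/mol: so near the sum came to the barrier at B3LYP-D3(BJ)/def2-TZVP in eight of ten or more of these steps. This step's own sum, 41.2 kcal/mol, misses its barrier at B3LYP-D3(BJ)/def2-TZVP by 0.5 kcal/mol: within the allowance.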